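Notes to self on the sulfur dioxide extrusion from `O=[S:8]1(=O)[CH2:9][CH:1]=[CH:3][C@@H:5]1c1ccccc1F`. Start with what is drawn. The reactant is a five-membered ring holding the sulfone sulfur S8, which carries two oxygens. S8 is bonded to two ring carbons. C9 is a plain methylene. C5 is a stereocentre that bears the fluorinated phenyl ring, so it is benzylic. Between them sit C1 and C3, joined by the ring's double bond. The products are `O=S=O` and the diene `C=C/C=C/c1ccccc1F`.

Bond bookkeeping from the drawings: C9-S8 breaks and C5-S8 breaks. C9-C1 rises to a double bond, and C3-C5 rises to a double bond. C1-C3 drops to a single bond. Sulfur leaves with both its oxygens, and the four carbons stay behind as an open chain attached to the aryl ring.

What would one say from the structures alone? The forecaster reasoned that the electrons of the two bonds to sulfur flow into the two chain ends while the old double bond shifts to the middle (a mistaken picture, since that bond starts in the middle and becomes single, and an electron pair leaves with sulfur), so that the path should run through a single transition state with no intermediate. The forecaster argued that the two bonds to sulfur are not equivalent, since developing radical or cationic character at the benzylic carbon could spread into the aryl ring while the methylene end would have no such help. It therefore expected the benzylic bond to sulfur to lengthen first and the methylene bond to follow. On the height, the forecaster thought that two sigma bonds would need considerable stretching before the electron reorganisation could pay back. On position, the forecaster judged that an uphill reaction would push the transition state toward the products, that the aryl group would pull the other way, and that the middle of the path should result.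

Now the computed path. Conventions for these notes: what follows is electronic energy at B3LYP-D3(BJ)/def2-SVP in the gas phase wherever nothing else is named, with each barrier counted from the minimum at the reactant end of the path. Also, by bond order is meant the Wiberg bond order in the IAO basis, by charge the IAO charge.

The place to look is the top of the profile, at the two bonds to S8. There, 50% into the stretch of the path in which the bonds change, the electronic energy at B3LYP-D3(BJ)/def2-SVP in the gas phase stands at 15.4 kcal/mol above the minimum at the reactant end of the path; C9-S8 is 2.25 Å long (bond order 0.36), C5-S8 is 2.44 Å long (0.25). The climb itself comes out as a barrier of 15.4 kcal/mol in electronic energy above the minimum at the reactant end of the path at B3LYP-D3(BJ)/def2-SVP in the gas phase. A single point on the same geometry yields a barrier of 29.0 kcal/mol in electronic energy above the minimum at the reactant end of the path at ωB97M-V/def2-TZVP//B3LYP-D3(BJ)/def2-SVP in the gas phase. Against the height: the blind forecast of 31.0 kcal/mol for the barrier in electronic energy above the minimum at the reactant end of the path at B3LYP-D3(BJ)/def2-SVP in the gas phase came out 15.6 kcal/mol too high.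

Where along the bond changes does the top sit? The blind forecast that the transition state would be central holds: judged by how far the bond changes have come, the transition state is central.

Next to check is the product end, where sulfur dioxide and the diene are the things to look for. In the calculation, 100% into the stretch of the path in which the bonds change, the electronic energy at B3LYP-D3(BJ)/def2-SVP in the gas phase stands at 4.2 kcal/mol above the minimum at the reactant end of the path; C9-S8 is 2.91 Å long (bond order 0.05), C5-S8 is 2.83 Å long (0.05).

Is there any stop along the way? As to the shape of the profile, the blind forecast that the path would run in one stage holds: the path has a single stage.

That leaves the sequence of the two bonds to sulfur. The forecast that C5-S8 would change before C9-S8 along the path has the numbers leaning in its favour: at the top of the profile they put C5-S8 ahead, though not by enough on every measure for a firm call.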